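`CCC[NH2+:6][BH3-:9].CC(=O)OC[CH:2]=[O:8]`

Look at the two partners on the board, and begin with what sits on the reacting atoms. Take the boron partner. Nitrogen N6 carries a propyl chain, two hydrogens and the boron atom B9, and the drawing gives N6 a positive and B9 a negative formal charge. B9 carries three hydrogens. One hydrogen on each of these two atoms is named here after the atom it starts on, H6 on N6 and H9 on B9; keep your eye on those. Now take the carbonyl partner. C2 is an aldehyde carbon: it holds O8 by a double bond, and it also carries one hydrogen and a methylene group, whose oxygen belongs to an acetate ester.

Here is the step as drawn: `CCC[NH2+:6][BH3-:9].CC(=O)OC[CH:2]=[O:8]>>CCC[NH:6][BH2:9].CC(=O)OC[CH2:2][OH:8]`. The step drawn here, read from left to right, is a transfer of two hydrogens from an amine borane to a carbonyl group.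

Read the two sides against each other and you can name the changes yourself. H6-N6 breaks and H6-O8 forms. B9-H9 breaks and H9-C2 forms. C2-O8 drops to a single bond. On the right you find an alcohol, with the former H9 on C2 and the former H6 on O8, while N6 and B9 have each lost a hydrogen and their formal charges.

You need two conventions for what comes next. Energies are given in electronic energy at B3LYP-D3(BJ)/def2-SVP in the gas phase and a barrier is counted from the complex of the two partners, unless something else is named. Also, the bond orders are of Wiberg's kind, in the IAO basis.

Look now at H6 and H9 and the four bonds they share. Once 3% of the stretch of the path in which the bonds change lies behind, the electronic energy at B3LYP-D3(BJ)/def2-SVP in the gas phase has come to 3.2 kcal/mol above the complex of the two partners; H6-O8 measures 1.79 Å (bond order 0.07), H9-C2 measures 2.02 Å (0.07), H6-N6 measures 1.03 Å (0.82), B9-H9 measures 1.23 Å (0.88).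

Where does the transition state lie? The transition state is reached at 45% of the stretch of the path in which the bonds change. And how high is the climb to it? The climb comes out as a barrier of 8.8 kcal/mol above the complex of the two partners, in electronic energy at B3LYP-D3(BJ)/def2-SVP in the gas phase. Beside it stands a barrier of 13.7 kcal/mol above the complex of the two partners, in electronic energy at ωB97M-V/def2-TZVP//B3LYP-D3(BJ)/def2-SVP in the gas phase.

How far have the four bonds come at that transition state? The four forming and breaking bonds have made 41% of their change in bond order at the transition state, on average: by that measure (under 40% early, over 60% late) it is central; where it lies on the way, in per cent of the stretch, is another measure. Which of the new bonds, H6-O8 or H9-C2, has come further there? At the transition state, H9-C2 is further along than H6-O8.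

Now follow H6 alone. Do H6-N6 and H6-O8 change together, or one after the other? Along the path H6-O8 and H6-N6 change together. And where on the way does that happen? For this hydrogen, H6-O8 is half changed at 51% of the stretch of the path in which the bonds change, and H6-N6 is half changed at 51% of that stretch.

Now look again at O8 and C2, the two atoms that take up the hydrogens. Once 96% of the stretch of the path in which the bonds change lies behind, the electronic energy at B3LYP-D3(BJ)/def2-SVP in the gas phase has come to 11.0 kcal/mol below the complex of the two partners; H6-O8 measures 0.98 Å (bond order 0.78), H9-C2 measures 1.11 Å (0.88), H6-N6 measures 1.85 Å (0.08), B9-H9 measures 1.96 Å (0.06).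

The path goes on beyond the point at 96% of that stretch: the energy there is still 4.7 kcal/mol above the minimum at the product end of the path. The calculation gives a reaction energy that comes to -15.7 kcal/mol between the minima at the two ends of the path, in electronic energy at B3LYP-D3(BJ)/def2-SVP in the gas phase.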